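`CC[B:5](CC)[C@H:2]1[CH:7]=[CH:1][CH:3]=[C:8]1Br`

What does the group on C8 do to the barrier of the bromo member's step `CC[B:5](CC)[C@H:2]1[CH:7]=[CH:1][CH:3]=[C:8]1Br>>CC[B:5](CC)[C@@H:7]1[CH:2]=[C:8](Br)[CH:3]=[CH:1]1` and of the difluoromethyl member's step `CC[B:5](CC)[C@H:2]1[CH:7]=[CH:1][CH:3]=[C:8]1C(F)F>>CC[B:5](CC)[C@@H:7]1[CH:2]=[C:8](C(F)F)[CH:3]=[CH:1]1`?

In both reactants the diethylboryl group sits on C2, which also carries a hydrogen and has C7 and C8 as its ring neighbours. C7 carries a hydrogen, and C8 carries the group that varies: bromo in one member, difluoromethyl in the other. B5-C7 forms and B5-C2 breaks in the same step. In the drawn product C2-C8 rises to a double bond and C1-C3 rises to a double bond, while C7-C1 drops to a single bond and C3-C8 drops to a single bond. The varied group stands next to C2, the atom that gives up its bond to boron, and it is not bonded to C7.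

The forecaster pictured boron bridging C2 and C7 at the transition state, with a share of negative charge spread over C8, C3 and C1. The forecaster reasoned that the lone pairs of bromine would partly cancel its inductive pull on the charge at C8. The forecaster expected the difluoromethyl group to stabilise that charge more through its two carbon-fluorine bonds. The forecaster also reasoned that this group would raise the energy of the reactant, and that the departure of boron to C7 would relieve this. The forecaster concluded that the difluoromethyl member would have the lower barrier and guessed a size for the gap.

Unless something else is named, barriers are counted from the reactant at its lowest located minimum and given in electronic energy, in the gas phase, at ωB97M-V/def2-TZVP//B3LYP-D3(BJ)/def2-SVP. The blind forecast that the difluoromethyl member would have the lower barrier does not hold: the barrier in electronic energy above the reactant at its lowest located minimum at ωB97M-V/def2-TZVP//B3LYP-D3(BJ)/def2-SVP in the gas phase for the difluoromethyl member, 6.1 kcal/mol, is higher than that for the bromo member, 4.4 kcal/mol. On the size of the gap, the blind forecast of 1.5 kcal/mol for the gap by which the difluoromethyl member would lie below the other, both barriers taken in electronic energy above the reactant at its lowest located minimum at ωB97M-V/def2-TZVP//B3LYP-D3(BJ)/def2-SVP in the gas phase, came out 3.2 kcal/mol too large. In the calculation, the barrier in electronic energy above the reactant at its lowest located minimum at ωB97M-V/def2-TZVP//B3LYP-D3(BJ)/def2-SVP in the gas phase of the bromo member lies 1.7 kcal/mol below that of the difluoromethyl member.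

The saddle point of each member comes next. Bond orders are Wiberg bond orders in the IAO basis, at B3LYP-D3(BJ)/def2-SVP. The bond to ask about at the start is B5-C2, whose carbon is the neighbour of C8, and then B5-C7. For these bonds, the two members are about the same in the mean share of their change in bond order that the two forming and breaking bonds have made, the share of its change in bond order that B5-C7 has made, the share of its change in bond order that B5-C2 has made and the synchronicity, all at the transition state. The transition state is central in both members.

At the end of the step, the reaction energy in electronic energy between the reactant and the product, each at its lowest located minimum at ωB97M-V/def2-TZVP//B3LYP-D3(BJ)/def2-SVP in the gas phase for the difluoromethyl member, 1.6 kcal/mol, and that for the bromo member, 1.0 kcal/mol, are about the same. For the two barriers once more, the barrier in electronic energy above the reactant at its lowest located minimum at B3LYP-D3(BJ)/def2-SVP in the gas phase for the difluoromethyl member, 7.6 kcal/mol, is higher than that for the bromo member, 4.9 kcal/mol.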